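Start with what the drawing of `C[C:5]1=[CH:3][CH:9](C)[N:1]=[N:7]1` shows. The molecule is a ring of five atoms: N1 and N7 are joined by a double bond, C5 and C3 by another, and C9 is the one saturated ring carbon. A methyl group stands on C5, next to N7, and a second methyl group stands on C9, next to N1. C3 and C9 each carry a hydrogen.

The product is `C[C:5](=[N+:7]=[N-:1])/[CH:3]=[CH:9]/C`, an open chain. Which bonds have to change to get there? C9-N1 breaks, and with it the ring opens. C9-C3 rises to a double bond, C5-C3 drops to a single bond, and C5-N7 rises to a double bond. N7 is drawn with a positive formal charge and N1, now the terminal atom, with a negative one. The whole step reads `C[C:5]1=[CH:3][CH:9](C)[N:1]=[N:7]1>>C[C:5](=[N+:7]=[N-:1])/[CH:3]=[CH:9]/C`. At the saddle point the reacting atoms form a ring of five atoms.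

A sceptic has to ask what a barrier for this step means before quoting one. From which point is it counted, in which kind of energy, and on whose structures? The convention is this: barriers are counted from the minimum at the reactant end of the path; unless something else is named they are given in electronic energy, in the gas phase, at B3LYP-D3(BJ)/def2-SVP. That is also the level at which the saddle point and the minima on both sides were optimised; every other level enters as a single point on those structures.

How high is the barrier, and how does the number depend on the level named with it? In the calculation, keeping the structures of the saddle point and of the minima on both sides as B3LYP-D3(BJ)/def2-SVP gave them, the barrier in electronic energy above the minimum at the reactant end of the path in the gas phase is 32.9 kcal/mol at B3LYP-D3(BJ)/def2-SVP, 40.9 kcal/mol at M06-2X/def2-TZVP and 41.4 kcal/mol at ωB97M-V/def2-TZVP.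

What does the ring opening cost between the two minima? The geometry's own level yields a reaction energy in electronic energy between the minima at the two ends of the path at B3LYP-D3(BJ)/def2-SVP in the gas phase that comes to 9.0 kcal/mol. Next comes a reaction energy in electronic energy between the minima at the two ends of the path at M06-2X/def2-TZVP//B3LYP-D3(BJ)/def2-SVP in the gas phase that comes to 13.6 kcal/mol. The third level returns a reaction energy in electronic energy between the minima at the two ends of the path at ωB97M-V/def2-TZVP//B3LYP-D3(BJ)/def2-SVP in the gas phase that comes to 17.5 kcal/mol.

What remains to be known is the size of each shift of the barrier against the geometry's own level. For the second level, going from B3LYP-D3(BJ)/def2-SVP to M06-2X/def2-TZVP//B3LYP-D3(BJ)/def2-SVP, in electronic energy in the gas phase, raises the barrier, counted from the minimum at the reactant end of the path, by 8.0 kcal/mol. For the third, going from B3LYP-D3(BJ)/def2-SVP to ωB97M-V/def2-TZVP//B3LYP-D3(BJ)/def2-SVP, in electronic energy in the gas phase, raises the barrier, counted from the minimum at the reactant end of the path, by 8.5 kcal/mol.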